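`O=C1CC[N+:1](=[CH2:4])[N-:5]1.FC(F)(F)[C:2]#[CH:8]>>O=C1CC[N:1]2[CH2:4][C:2](C(F)(F)F)=[CH:8][N:5]12`

`O=C1CC[N+:1](=[CH2:4])[N-:5]1.CS[C:2]#[CH:8]>>CS[C:2]1=[CH:8][N:5]2C(=O)CC[N:1]2[CH2:4]1`

One class holds both reactions shown: taken from left to right as drawn, either one is a 1,3-dipolar cycloaddition of an azomethine imine to an alkyne.

The single change between the two structures lies on the alkyne: the trifluoromethyl member carries a trifluoromethyl group on C2, and the methylthio member carries a methylthio group there. The left-hand side of each reaction holds two molecules, a cyclic azomethine imine with a five-membered ring that includes a carbonyl group, and a terminal alkyne. The right-hand side holds one molecule, in which two five-membered rings are fused. In the left-hand imine, N1 bears a positive formal charge and a double bond to the methylene carbon C4, while the neighbouring N5 bears a negative formal charge; on the right-hand side both nitrogens are neutral. The right-hand side has two new bonds, C4-C2 and N5-C8, and these are the same in both members. C4-N1 drops to a single bond, and C2-C8, drawn triple on the left, is drawn double on the right. No connection between atoms is gone. The changed group therefore stands directly on an atom whose bonds change: on the left on the alkyne carbon C2, and on the right on the ring carbon C2, which is joined to C4 and next to C8.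

Reactants and products keep the structures optimised at B3LYP-D3(BJ)/def2-SVP, at whichever level their energy is computed; the reaction energies compared are electronic ones, for the gas phase; lower means more negative or less positive, and a lower member is named only where the two differ by more than 1.0 kcal/mol; one definition serves both members: right-hand side less left-hand side, taken between the separate, relaxed molecules of the two sides.

The trifluoromethyl member's reaction energy at B3LYP/def2-SVP amounts to -62.5 kcal/mol, the methylthio member's to -54.8 kcal/mol; the difference comes to 7.7 kcal/mol, and the lower value belongs to the trifluoromethyl member.

At B3LYP-D3(BJ)/def2-SVP the reaction energy of the trifluoromethyl member is -68.7 kcal/mol and that of the methylthio member -61.9 kcal/mol; the difference comes to 6.8 kcal/mol, and the lower value belongs to the trifluoromethyl member.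

Subtracting the trifluoromethyl member's reaction energy from the methylthio member's gives the energy of a formal exchange: the methylthio member's reaction forwards, the trifluoromethyl member's backwards.

The trifluoromethyl member's reaction energy shifts by -6.2 kcal/mol between B3LYP/def2-SVP and B3LYP-D3(BJ)/def2-SVP; the methylthio member's shifts by -7.1 kcal/mol: the difference goes from +7.7 kcal/mol to +6.8 kcal/mol, a change of 0.9 kcal/mol.

For this class the count runs over 263 pairs, which draw on 257 reactions: a reaction energy shifts by 7.6 kcal/mol in the median, a difference by 0.6 kcal/mol (sizes only); eight in ten differences change by 0.9 kcal/mol at most; a lower member is named at B3LYP/def2-SVP in 214 pairs; at B3LYP-D3(BJ)/def2-SVP that member stays lower in 193, gives way in none, and the call is too close in 21; this pair is one of the pairs counted for the class.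

Looking ahead to the next pair of this class, no correction is applied: the difference at B3LYP/def2-SVP is taken over at B3LYP-D3(BJ)/def2-SVP, and eight times out of ten that misses by 0.9 kcal/mol or less; the lower member stays the lower in 193 of 214 pairs that can be ranked; single reaction energies are shifted at least twice as much, 7.6 kcal/mol against 0.6 kcal/mol in the median; what is measured is the change of level, not the error of either level.

For this pair the rule is off by 0.9 kcal/mol, a miss within the 0.9 kcal/mol that covers eight pairs in ten; the trifluoromethyl member stays the lower member, at B3LYP/def2-SVP and at B3LYP-D3(BJ)/def2-SVP.

How often such an estimate holds was counted on some computed cases of the class; for further cases it may hold less often.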